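The bonds to be made and broken, named here by their atom labels, are read off the reaction as drawn: `C/[CH:6]=[CH:4]/[CH:9]=[CH:8]/Cl.N#C[C:3]#[CH:5]>>C[C@@H:6]1[CH:4]=[CH:9][C@H:8](Cl)[C:3](C#N)=[CH:5]1`. The step drawn here, read from left to right, is a Diels-Alder reaction with an alkyne as the dienophile. The diene is `C/[CH:6]=[CH:4]/[CH:9]=[CH:8]/Cl`, with the unsaturated chain C6, C4, C9, C8. Its two double bonds are C6-C4 and C9-C8, and the single bond C4-C9 joins them. Each terminus of the diene carries one hydrogen and one substituent: C6 bears a methyl group and C8 bears a chlorine atom. The inner atoms C4 and C9 each carry one hydrogen. The alkyne is `N#C[C:3]#[CH:5]`, with its triple bond between C5 and C3. C5 is the terminal carbon and bears a hydrogen, and C3 bears the cyano group, which is drawn unchanged on both sides of the reaction. Two bonds form, C6-C5 and C8-C3, and no bond breaks. The methyl-bearing terminus of the diene is joined to the hydrogen-bearing carbon of the alkyne, and the chlorine-bearing terminus to the cyano-bearing carbon. C4-C9 rises to a double bond, while C6-C4 and C9-C8 each drop to a single bond. C5-C3 is drawn triple in the alkyne and double in the product. At the saddle point of the calculation, the reacting atoms form a ring of six atoms. What is new in `C[C@@H:6]1[CH:4]=[CH:9][C@H:8](Cl)[C:3](C#N)=[CH:5]1` is a six-membered carbon ring. In it C6 and C8 are saturated stereocentres, each with one hydrogen, C6 holding its methyl group and C8 its chlorine, and C3 and C5 are alkene carbons bearing the cyano group and a hydrogen. Barriers from the separated molecules, in electronic energy, in the gas phase, on geometries optimised at B3LYP-D3(BJ)/def2-SVP. From B3LYP/def2-SVP to B3LYP-D3(BJ)/def2-SVP this step's barrier goes from 21.8 kcal/mol to 13.1 kcal/mol: by -8.7 kcal/mol. Over 78 steps of the class, computed alike, that change has a median of -8.5 kcal/mol; its middle eight tenths run from -9.8 kcal/mol to -7.3 kcal/mol: this step lies inside that span. In eight of ten or more of these steps the class's median, added to the barrier at B3LYP/def2-SVP, gave the barrier at B3LYP-D3(BJ)/def2-SVP to within 1.3 kcal/mol: on a next step of the class computed alike allow for that much. This step's own sum, 13.3 kcal/mol, misses its barrier at B3LYP-D3(BJ)/def2-SVP by 0.2 kcal/mol: within the allowance; without the median added the miss is 8.7 kcal/mol; this step is one of the 78 steps counted. This step's barrier is better taken from ωB97M-V/def2-TZVP, which on the same geometries gives 20.3 kcal/mol.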